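Three bonds have to be made or broken in `C[N+:1](C)([CH2:5][CH3:2])[CH-:6][c:7]1cccc(Cl)c1>>[CH2:2]=[CH2:5].C[N:1](C)[CH2:6][c:7]1cccc(Cl)c1`: H2-C6, H2-C2 and C5-N1. As drawn, from left to right, this step is an alpha',beta elimination of a free ammonium ylide over five centres, the ylide carbon taking the beta hydrogen, giving an alkene and a tertiary amine. The reactant, `[CH3:2][CH2:5][N+:1](C)(C)[CH-:6][c:7]1cccc(Cl)c1`, is a single molecule that bears two formal charges on directly bonded atoms: a positive one on the quaternary nitrogen N1 and a negative one on the ylide carbon C6. An ethyl group is attached to N1 through C5, and its methyl end is C2, with H2 as one of the three hydrogens of that end. Two methyl groups also sit on N1. C6 carries an aryl ring, joined through C7, and the ring's chlorine stands meta to C7. The product side holds two neutral molecules. One is ethene, `[CH2:2]=[CH2:5]`, built from C2 and C5. The other is the tertiary amine `C[N:1](C)[CH2:6][c:7]1cccc(Cl)c1`, which contains N1, C6 and H2. The new bond is H2-C6, which makes C6 a benzylic methylene carbon with no formal charge. H2-C2 breaks, and C5-N1 breaks as well, leaving N1 as an uncharged amine nitrogen. C2-C5 rises to a double bond. The five centres of the class are H2, C2, C5, N1 and C6. The class is one in which one molecule becomes two; geometries, harmonic frequencies and energies are all computed at B3LYP-D3(BJ)/def2-SVP in the gas phase; a reaction energy here is the product side's energy less the reactant side's, taken between the separate, relaxed molecules of the two sides; 298.15 K, every species an ideal gas at 1 atm. This step has an electronic reaction energy of -25.0 kcal/mol; in free energy it stands at -39.8 kcal/mol: a correction of -14.8 kcal/mol. The entropy term alone comes to -12.1 kcal/mol: two molecules move and turn freely where one did, and what was vibration is now free motion; beside the entropy term stands -2.7 kcal/mol of zero-point energy and thermal enthalpy. Over 8,144 computed steps of every class in which one molecule becomes two (up to 24 non-hydrogen atoms), the median of the corrections is -15.1 kcal/mol and four in five fall between -17.1 kcal/mol and -13.3 kcal/mol; for a step whose class is not counted, that gives: electronic reaction energy less 15.1 kcal/mol, margin 2.0 kcal/mol. That margin comes from the steps counted, most of which lose a small molecule, and does not hold for every class: many steps that split a molecule take off about 18 kcal/mol. Set apart as this class, 34 counted steps show a median correction of -14.8 kcal/mol, with -15.4 kcal/mol to -14.6 kcal/mol for four in five; the step told here stands inside that range. The reaction energy in free energy of a further step of this class is estimated by its electronic reaction energy less 14.8 kcal/mol, the margin being 0.6 kcal/mol, as far as that range reaches from the median; the two margins come from how far the corrections scatter; the error of the level itself is in neither. This step by the coarser rule: -40.1 kcal/mol, against -39.8 kcal/mol from the calculation, a gap of 0.3 kcal/mol, inside that rule's margin of 2.0 kcal/mol. The class's rule on this step: -25.0 kcal/mol less 14.8 kcal/mol gives -39.8 kcal/mol, which is the computed value to the tenth; here the class's rule comes nearer.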